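Start with what sits where. In `CC(C)(C)[CH:2]=[N+:4]=[N-:1]` the end carbon C2 carries a tert-butyl group and one hydrogen. It is joined to N4, and N4 is joined to the bare end nitrogen N1. In `C[C:9]#[CH:3]` the triple bond runs between C9, which carries a methyl group, and C3, which carries a lone hydrogen.

The two ends of the diazo compound have to meet the two ends of the alkyne, and that can happen in two ways. On the path named substituted carbon at carbon, drawn as `CC(C)(C)[CH:2]=[N+:4]=[N-:1].C[C:9]#[CH:3]>>CC(C)(C)[C@H:2]1[N:4]=[N:1][CH:3]=[C:9]1C`, the new bonds are C2-C9 and N1-C3, and the product is `CC1=CN=N[C@@H]1C(C)(C)C`. On the path named substituted carbon at nitrogen, drawn as `CC(C)(C)[CH:2]=[N+:4]=[N-:1].C[C:9]#[CH:3]>>CC(C)(C)[C@@H:2]1[N:4]=[N:1][C:9](C)=[CH:3]1`, the new bonds are C2-C3 and N1-C9, and the product is `C[C:9]1=[CH:3][C@H:2](C(C)(C)C)[N:4]=[N:1]1`. Either product is a five-membered ring. In both, C2-N4 drops to a single bond, and the triple bond of the alkyne ends up as the ring's carbon-carbon double bond. Both products show C2 bearing the tert-butyl group and bonded to N4, with N4 and N1 drawn double-bonded in the ring. What differs is the neighbour of the methyl carbon: on the path at carbon it ends up bonded to the tert-butyl carbon, and on the path at nitrogen it ends up bonded to N1.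

Which way round should the ends meet? The forecaster reasoned that C2 would be the nucleophilic end of the dipole and N1 the electrophilic end. The forecaster thought that the lowest unoccupied orbital of the alkyne would have its larger coefficient on C3. The forecaster argued that the main orbital interaction would therefore pair C2 with C3. The forecaster reasoned that the tert-butyl group on C2 and the methyl group on C9 would meet at a forming C2-C9 bond and push the saddle point up. The bare C3 and the unsubstituted N1 should spare the rival pairing that contact. The forecaster expected that the substituted carbon at nitrogen path would have the lower barrier. The forecaster guessed a figure for the gap between the two barriers.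

What follows is electronic energy at ωB97M-V/def2-TZVP on geometries from B3LYP-D3(BJ)/def2-SVP in the gas phase, with each barrier counted from the separated molecules, wherever nothing else is named. On the order of the two barriers, the blind forecast that the substituted carbon at nitrogen path would have the lower barrier holds: the barrier in electronic energy above the separated molecules at ωB97M-V/def2-TZVP//B3LYP-D3(BJ)/def2-SVP in the gas phase on the substituted carbon at carbon path, 17.7 kcal/mol, is higher than that on the substituted carbon at nitrogen path, 14.9 kcal/mol. The blind forecast of 2.5 kcal/mol for the gap by which the substituted carbon at nitrogen path would lie below the other, both barriers taken in electronic energy above the separated molecules at ωB97M-V/def2-TZVP//B3LYP-D3(BJ)/def2-SVP in the gas phase, came out 0.3 kcal/mol too small, which counts as a hit. As a single figure, the barrier in electronic energy above the separated molecules at ωB97M-V/def2-TZVP//B3LYP-D3(BJ)/def2-SVP in the gas phase of the substituted carbon at nitrogen path lies 2.8 kcal/mol below that of the substituted carbon at carbon path. The substituted carbon at nitrogen path is favoured over the substituted carbon at carbon path, of the paths computed.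

What do the two transition states look like? At each one the reacting atoms form a ring of five atoms. By bond order is meant the Wiberg bond order in the IAO basis, by charge the IAO charge, at B3LYP-D3(BJ)/def2-SVP. With those terms in hand, the transition state is early in both paths. The two paths are about the same in the mean share of their change in bond order that the two forming bonds have made and the charge on C2, all at the transition state.

That leaves what differs. Next comes synchronicity, where the synchronicity at the transition state of the substituted carbon at carbon path, 0.91, is larger than that at the transition state of the substituted carbon at nitrogen path, 0.84. The charges on N1 and on the two alkyne carbons can then be set side by side. The path at carbon has a charge of -0.10 e on N1 at the transition state of the substituted carbon at carbon path, with a charge of -0.25 e on C3 and a charge of -0.06 e on C9. The path at nitrogen has a charge of -0.12 e on N1 at the transition state of the substituted carbon at nitrogen path, with a charge of -0.26 e on C3 and a charge of -0.05 e on C9.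

Now the two rings as finished products. The reaction energy in electronic energy between the separate, relaxed molecules of the two sides at ωB97M-V/def2-TZVP//B3LYP-D3(BJ)/def2-SVP in the gas phase on the substituted carbon at nitrogen path, -59.2 kcal/mol, is lower than that on the substituted carbon at carbon path, -56.9 kcal/mol. As a second reading of the same two transition states, the barrier in electronic energy above the separated molecules at B3LYP-D3(BJ)/def2-SVP in the gas phase on the substituted carbon at carbon path, 14.2 kcal/mol, is higher than that on the substituted carbon at nitrogen path, 11.4 kcal/mol.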